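The bonds to watch in `C[C@@H:3]1[C:4](=[O:8])[CH2:6][CH:9]=[C:7]1c1ccccc1>>C/[CH:3]=[C:7](/c1ccccc1)[CH:9]=[CH2:6].[C-:4]#[O+:8]` are C3-C4 and C6-C4: both break, and no new bond forms between atoms that were unbonded. What are we looking at? The reactant, `C[C@@H:3]1[C:4](=[O:8])[CH2:6][CH:9]=[C:7]1c1ccccc1`, is a five-membered cyclic ketone with one carbon-carbon double bond in its ring. On the right you see two molecules, the open-chain diene `C=C/C(=C\C)c1ccccc1` and carbon monoxide, `[C-]#[O+]`. The step drawn here, read from left to right, is a cheletropic loss of carbon monoxide from a cyclic ketone to a diene.

Now walk round the ring with me, label by label. C4 is the carbonyl carbon, doubly bonded to O8, and it carries no hydrogen. Its two ring neighbours are C3 and C6. What sits on C3? A methyl group and one hydrogen, and C3 is the one stereocentre drawn in the reactant. C6 is a methylene group, with two hydrogens. From C3 the ring goes on to C7, which bears the phenyl group, and from C6 it goes on to C9, which bears one hydrogen. C7 and C9 are the two carbons of the ring's double bond. Compare the two carbons that let go of C4: C3 carries the methyl group and stands next to the phenyl-bearing C7, while C6 carries only hydrogens and stands next to C9.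

Take away C4 with its oxygen, and what is left of the ring? A chain of four carbons, C3, C7, C9 and C6, with the methyl group on C3 at one end, the phenyl group on the inner carbon C7 and a methylene end at C6. C3-C7 rises to a double bond. C9-C6 rises to a double bond. C7-C9 drops to a single bond. In the departing fragment, C4-O8 is drawn as a double bond in the ketone and as a triple bond in carbon monoxide, with a formal negative charge on C4 and a formal positive charge on O8. So six bonds change in this one step: two break and four change their order. How far along the way from ketone to diene does the saddle point of this step stand, and where does that place it among the steps of its class?

Energies are electronic, at B3LYP-D3(BJ)/def2-SVP in the gas phase, counted from the minimum at the reactant end of the path; how far a bond has come means the share made of its change in Wiberg bond order between the path's two ends. 57.9 kcal/mol is the barrier, +31.3 kcal/mol the reaction energy. The saddle point has C3-C4 at 2.01 Å (bond order 0.46) and C6-C4 at 2.28 Å (bond order 0.33). On the mean the two breaking bonds have come 59% of their way at the saddle point; the 333 steps of its class computed alike show a median of 58%, eight of ten between 56% and 60%: this step lies at the upper edge of that span, within a point of its end. These steps split at their median reaction energy, +28.4 kcal/mol: the less uphill half has its saddle points at a median of 57%, the other half at 58%: within a point of each other: in this class the two halves do not part; this step is of the more uphill half. Its class beside two others computed alike, in the order of their median reaction energies; each gives that median and the median of how far the bonds have come at the saddle points: 410 steps of the kind a 1,3-dipolar cycloaddition of a nitrile sulfide to an alkene: -33.6 kcal/mol, 27%; 415 steps of the kind a 1,3-dipolar cycloaddition of a nitrone to an alkene: -20.9 kcal/mol, 39%; this step's own class, 333 steps: +28.4 kcal/mol, 58%. A next step of this step's class has 2 points to allow for around the class's median: eight of ten or more of its steps keep within that. At the more reliable ωB97M-V/def2-TZVP the median reaction energy for the 1,3-dipolar cycloaddition of a nitrile sulfide to an alkene would be about -44 kcal/mol in place of -33.6 kcal/mol.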